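`COc1ccccc1[C:1]1=[CH:7][CH:4]=[CH:6][C@:5]1(C)[CH:8]=O`

The ring of the reactant has five carbon atoms: C1, C7, C4, C6 and C5. C5 is its one saturated carbon and bears a methyl group and a formyl group, whose carbon is C8. C5 has two neighbours in the ring. C6 carries one hydrogen, while C1 carries an ortho-methoxyphenyl group. Double bonds are drawn at C1-C7 and at C4-C6. The step is drawn as `COc1ccccc1[C:1]1=[CH:7][CH:4]=[CH:6][C@:5]1(C)[CH:8]=O>>COc1ccccc1[C:1]1=[C:5](C)[C@@H:6]([CH:8]=O)[CH:4]=[CH:7]1`. The step drawn here, read from left to right, is a [1,5]-sigmatropic shift of an acyl group around a cyclopentadiene ring. As drawn, C8-C6 forms and C8-C5 breaks. C5-C1 and C4-C7 rise to double bonds, while C6-C4 and C7-C1 drop to single bonds. On the right-hand side C5 keeps its methyl group, and C6 carries the formyl group and one hydrogen.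

The forecaster reasoned that no intermediate was possible because C8 carried both changing bonds. The path should therefore run in one stage through a single transition state. The forecaster pictured C8 bridging C5 and C6 at the top of the path. Both bonds should change in step. The forecaster argued that the carbonyl pi system could accept electron density from the diene in the bridged geometry. The forecaster reasoned that this would stabilise C8 at the transition state and would hold the barrier down. The forecaster judged the product more stable than the reactant because C5 ended up in a conjugated tetrasubstituted double bond. The forecaster concluded that such an exothermic step should reach its transition state early.

Barriers are counted from the minimum at the reactant end of the path; unless something else is named they are given in electronic energy, in the gas phase, at B3LYP-D3(BJ)/def2-SVP. Throughout, by bond order is meant the Wiberg bond order in the IAO basis, by charge the IAO charge. Look at the bonds around C8: at 26% of the stretch of the path in which the bonds change the electronic energy at B3LYP-D3(BJ)/def2-SVP in the gas phase is 11.0 kcal/mol above the minimum at the reactant end of the path, with C8-C6 at 2.01 Å (bond order 0.24), C8-C5 at 1.70 Å (0.69).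

Where does the transition state lie? The transition state lies at 39% of the stretch of the path in which the bonds change. The blind forecast that the transition state would be early does not hold: judged by how far the bond changes have come, the transition state is central. And do the two bonds change together or one after the other? The forecast that the two bonds would change together along the path holds: along the path C8-C5 and C8-C6 change together. C8-C5 reaches half of its change at 37% of the stretch of the path in which the bonds change, and C8-C6 reaches half of its change at 39% of that stretch.

How high is the top of the path? In the calculation the climb comes out as a barrier of 15.4 kcal/mol in electronic energy above the minimum at the reactant end of the path at B3LYP-D3(BJ)/def2-SVP in the gas phase. The same climb stands at a barrier of 15.1 kcal/mol in electronic energy above the minimum at the reactant end of the path at ωB97M-V/def2-TZVP//B3LYP-D3(BJ)/def2-SVP in the gas phase. On the height, the blind forecast of 17.0 kcal/mol for the barrier in electronic energy above the minimum at the reactant end of the path at B3LYP-D3(BJ)/def2-SVP in the gas phase came out 1.6 kcal/mol too high, which counts as a hit. As for the shape of the profile, the blind forecast that the path would run in one stage holds: along the path the bonds change in one stage.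

Along C8-C6 and C8-C5, at 100% of the stretch of the path in which the bonds change the electronic energy at B3LYP-D3(BJ)/def2-SVP in the gas phase is 4.9 kcal/mol above the minimum at the reactant end of the path, with C8-C6 at 1.56 Å (bond order 0.88), C8-C5 at 2.26 Å (0.08). The point at 100% of that stretch is not the path's end: its energy stands 2.2 kcal/mol above the minimum at the product end of the path. The calculation gives a reaction energy in electronic energy between the minima at the two ends of the path at B3LYP-D3(BJ)/def2-SVP in the gas phase that comes to 2.7 kcal/mol.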